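`C[c:8]1[n:7][n:2][n:9](-c2ccc(-c3ccccc3)cc2)[n:5]1`

What sits on the reacting atoms? The reactant has a five-membered ring. A methyl group stands on C8 and a biphenyl group on N9, N5 lies between these two atoms, and N7 and N2 carry no group. With labels on the reacting atoms, the step is drawn as `C[c:8]1[n:7][n:2][n:9](-c2ccc(-c3ccccc3)cc2)[n:5]1>>C[C:8]#[N+:5][N-:9]c1ccc(-c2ccccc2)cc1.[N:7]#[N:2]`.

As drawn, from left to right, this step is a loss of dinitrogen from a 2,5-disubstituted tetrazole to a nitrile imine.

Which bonds go? Two bonds break, C8-N7 and N9-N2, and N7 and N2 leave as dinitrogen. The chain C8, N5, N9 stays behind with the methyl and biphenyl groups at its ends. In that product, C8 and N5 are drawn with a triple bond, N5 carries the positive formal charge and N9 the negative one.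

What should the climb cost? The forecaster expected the stabilization of the ring to be paid for before the saddle point. The methyl group on C8 should donate only weakly. The forecaster expected the aryl group on N9 to conjugate with the developing negative charge and ease the step somewhat.

Where should the step end? The forecaster argued that the triple bond of dinitrogen is exceptionally strong. It reasoned that the other product is a reactive, charge-separated dipole and that the ring is lost. It expected the products to lie above the tetrazole in electronic energy.

How is the climb counted? Barriers are counted from the reactant at its lowest located minimum; unless something else is named they are given in electronic energy, in the gas phase, at ωB97M-V/def2-TZVP//B3LYP-D3(BJ)/def2-SVP.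

How tall is it, then? In the calculation, the saddle point carries a 46.9 kcal/mol barrier in electronic energy above the reactant at its lowest located minimum at ωB97M-V/def2-TZVP//B3LYP-D3(BJ)/def2-SVP in the gas phase. On this climb, the blind forecast of 40.0 kcal/mol for the barrier in electronic energy above the reactant at its lowest located minimum at ωB97M-V/def2-TZVP//B3LYP-D3(BJ)/def2-SVP in the gas phase came out 6.9 kcal/mol too low.

What do other levels make of the same structures? Keeping the structures of the saddle point and of the minima on both sides as B3LYP-D3(BJ)/def2-SVP gave them, the barrier in electronic energy above the reactant at its lowest located minimum in the gas phase is 39.0 kcal/mol at B3LYP-D3(BJ)/def2-SVP, 38.4 kcal/mol at B3LYP/6-31G(d), 45.0 kcal/mol at M06-2X/6-311+G(d,p), 46.9 kcal/mol at ωB97X-D/def2-TZVP and 46.9 kcal/mol at ωB97M-V/def2-TZVP.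

Three comparisons start from the level that supplied the geometries. In electronic energy in the gas phase, the change from B3LYP-D3(BJ)/def2-SVP to B3LYP/6-31G(d)//B3LYP-D3(BJ)/def2-SVP moves the barrier, counted from the reactant at its lowest located minimum, by 0.6 kcal/mol, which counts as about the same. Next, in electronic energy in the gas phase, the change from B3LYP-D3(BJ)/def2-SVP to M06-2X/6-311+G(d,p)//B3LYP-D3(BJ)/def2-SVP raises the barrier, counted from the reactant at its lowest located minimum, by 6.0 kcal/mol. Then, in electronic energy in the gas phase, the change from B3LYP-D3(BJ)/def2-SVP to ωB97X-D/def2-TZVP//B3LYP-D3(BJ)/def2-SVP raises the barrier, counted from the reactant at its lowest located minimum, by 7.9 kcal/mol.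

Does a surrounding continuum move the saddle point? Two models of two solvents remain to be gone through. Going from the gas phase to a conductor-like polarizable continuum model of acetonitrile at B3LYP-D3(BJ)/def2-SVP, in electronic energy, moves the barrier, counted from the reactant at its lowest located minimum, by 0.8 kcal/mol, which counts as about the same. Beside it, going from the gas phase to the SMD (solvation model based on density) continuum model of acetonitrile at B3LYP-D3(BJ)/def2-SVP, in electronic energy, raises the barrier, counted from the reactant at its lowest located minimum, by 1.5 kcal/mol. Next, going from the gas phase to a conductor-like polarizable continuum model of toluene at B3LYP-D3(BJ)/def2-SVP, in electronic energy, moves the barrier, counted from the reactant at its lowest located minimum, by 0.6 kcal/mol, which counts as about the same. Then, going from the gas phase to the SMD (solvation model based on density) continuum model of toluene at B3LYP-D3(BJ)/def2-SVP, in electronic energy, raises the barrier, counted from the reactant at its lowest located minimum, by 1.3 kcal/mol.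

Where does the step lead? The path ends with a reaction energy of 20.5 kcal/mol in electronic energy between the minima at the two ends of the path at ωB97M-V/def2-TZVP//B3LYP-D3(BJ)/def2-SVP in the gas phase. The calculation gives a reaction energy of 18.4 kcal/mol in electronic energy between the minima at the two ends of the path at B3LYP-D3(BJ)/def2-SVP in the gas phase. The separated molecules show a reaction energy of 22.7 kcal/mol in electronic energy between the separate, relaxed molecules of the two sides at ωB97M-V/def2-TZVP//B3LYP-D3(BJ)/def2-SVP in the gas phase. The blind forecast of 18.0 kcal/mol for the reaction energy in electronic energy between the separate, relaxed molecules of the two sides at ωB97M-V/def2-TZVP//B3LYP-D3(BJ)/def2-SVP in the gas phase came out 4.7 kcal/mol too low.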